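`CC[N:6]=[N+:7]=[N-:3].C[C:4]#[C:2]c1ccccn1`

What barrier does the cycloaddition of an azide with a substituted alkyne have as the group on C2 is varied across four members, and which other computed quantities change from member to member along with it?

The reaction as drawn for the 2-pyridyl member is `CC[N:6]=[N+:7]=[N-:3].C[C:4]#[C:2]c1ccccn1>>CC[n:6]1[n:7][n:3][c:2](-c2ccccn2)[c:4]1C`. In the azide `CC[N:6]=[N+:7]=[N-:3]` the ethyl group sits on N6, N7 stands in the middle of the three nitrogens, and N3 is the bare end of the chain. In the alkyne `C[C:4]#[C:2]c1ccccn1` a methyl group sits on C4, and the group that varies sits on C2. Two bonds form in every member, N6-C4 and N3-C2, and none is drawn as breaking. The reacting atoms form a ring of five atoms at the transition state, and the drawn product holds N6, N7, N3, C2 and C4 in its ring.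

The azide and the methyl group on C4 stay the same throughout. What differs is the group on C2, and it stands directly on a reacting atom. In the 2-pyridyl member the carbon joined to C2 belongs to a six-membered ring and has the ring nitrogen as its direct neighbour. In the oxazol-2-yl member, `C[C:4]#[C:2]c1ncco1`, the carbon joined to C2 belongs to a five-membered ring and stands between the ring nitrogen and the ring oxygen. In the 3-pyridyl member, `C[C:4]#[C:2]c1cccnc1`, the ring is again six-membered, with one carbon between the attached carbon and the ring nitrogen. The difluoromethyl member, `C[C:4]#[C:2]C(F)F`, carries an open group: a single saturated carbon on C2 bears two fluorines and one hydrogen. Three members therefore have a ring on C2, two of them with a ring nitrogen next to the attached atom, and one has a group with no ring.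

How high are the barriers? Energies are given in electronic energy at ωB97M-V/def2-TZVP//B3LYP-D3(BJ)/def2-SVP in the gas phase, unless something else is named, and a barrier is counted from the complex of the two partners. The four cycloadditions line up in rising order of the barrier in electronic energy above the complex of the two partners at ωB97M-V/def2-TZVP//B3LYP-D3(BJ)/def2-SVP in the gas phase: the difluoromethyl member, 23.4 kcal/mol, and the oxazol-2-yl member, 24.2 kcal/mol, about the same; the 2-pyridyl member, 25.9 kcal/mol, and the 3-pyridyl member, 25.9 kcal/mol, about the same. The series covers a range of 2.5 kcal/mol between the lowest and the highest value of the barrier in electronic energy above the complex of the two partners at ωB97M-V/def2-TZVP//B3LYP-D3(BJ)/def2-SVP in the gas phase in the series.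

Does the reaction energy change from member to member along with the barrier? The four ring closures stand in rising order of the reaction energy in electronic energy between the minima at the two ends of the path at ωB97M-V/def2-TZVP//B3LYP-D3(BJ)/def2-SVP in the gas phase: the 2-pyridyl member, -73.8 kcal/mol, and the oxazol-2-yl member, -73.7 kcal/mol, and the difluoromethyl member, -73.6 kcal/mol, about the same; the 3-pyridyl member, -69.6 kcal/mol.

Next come the bonds and the charges at the saddle point. For these, the bond orders are of Wiberg's kind, in the IAO basis and the charges are IAO charges, at B3LYP-D3(BJ)/def2-SVP. Where on the path does the transition state lie? The transition state is early in all four members.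

Which of the two new bonds has come further in each member? N6-C4 has covered 20% of the way to its product bond order at the transition state of the 2-pyridyl member, and N3-C2 has covered 20% of the way to its product bond order. In the calculation, at the transition state of the 2-pyridyl member, N3-C2 and N6-C4 are about equally far along. N6-C4 has covered 21% of the way to its product bond order at the transition state of the oxazol-2-yl member, and N3-C2 has covered 20% of the way to its product bond order. For this pair of values, N6-C4 and N3-C2 are about equally far along at the transition state of the oxazol-2-yl member. The two remaining members complete the answer: at the transition state of the difluoromethyl member, N3-C2 and N6-C4 are about equally far along, and N6-C4 and N3-C2 are about equally far along at the transition state of the 3-pyridyl member.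

How does the charge at the reacting atoms go from member to member? At C2, which bears the group, the optimised saddle points carry -0.12 e on C2 at the transition state of the difluoromethyl member and -0.11 e on C2 at the transition state of the oxazol-2-yl member. The same atom holds -0.09 e on C2 at the transition state of the 2-pyridyl member and -0.09 e on C2 at the transition state of the 3-pyridyl member. N3, the nitrogen that C2 bonds to, holds -0.16 e on N3 at the transition state of the difluoromethyl member and -0.14 e on N3 at the transition state of the oxazol-2-yl member. In the two pyridyl members, N3 holds -0.17 e on N3 at the transition state of the 2-pyridyl member and -0.17 e on N3 at the transition state of the 3-pyridyl member.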